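I start with the ring of atoms in which the bonds change, and for that I need the step as drawn: `Fc1ccccc1[C:8]#[N+:5][O-:2].CCO[C:7]#[CH:1]>>CCO[c:7]1[o:2][n:5][c:8](-c2ccccc2F)[cH:1]1`. As drawn, from left to right, this step is a 1,3-dipolar cycloaddition of a nitrile oxide to an alkyne.

I read the left side. C8 carries the aryl ring with its fluorine and is triply bonded to N5. N5 bears the formal plus charge, and O2 bears the formal minus charge. In the partner, C7 carries the ethoxy group and is triply bonded to C1. C1 keeps its hydrogen. At the saddle point the reacting atoms form a ring of five atoms: C8, N5, O2, C7 and C1.

Now the right side. C8-C1 is a new bond. O2-C7 is a new bond. Two bonds form. The product carries a five-membered ring of O2, N5, C8, C1 and C7. The ethoxy group stays on C7, and the aryl ring stays on C8.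

I fix the geometries next. The saddle point and the minima on both sides were optimised at B3LYP-D3(BJ)/def2-SVP. Every other level is a single point on those geometries. What is open? How high is the barrier at each level? What is the reaction energy at each level? How far does each barrier stand from the one at the level of the geometries?

One convention first: unless something else is named, barriers are counted from the separated molecules and given in electronic energy, in the gas phase, at B3LYP-D3(BJ)/def2-SVP. For this step the calculation gives a barrier of 7.8 kcal/mol at B3LYP-D3(BJ)/def2-SVP in the gas phase, in electronic energy, above the separated molecules. Between the two ends of the step lies a reaction energy of -90.7 kcal/mol at B3LYP-D3(BJ)/def2-SVP in the gas phase, in electronic energy, between the separate, relaxed molecules of the two sides.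

Now I change one thing, the basis set. On those same geometries I get a barrier of 10.4 kcal/mol at B3LYP-D3(BJ)/def2-TZVP//B3LYP-D3(BJ)/def2-SVP in the gas phase, in electronic energy, above the separated molecules. Beside it I note a reaction energy of -84.3 kcal/mol at B3LYP-D3(BJ)/def2-TZVP//B3LYP-D3(BJ)/def2-SVP in the gas phase, in electronic energy, between the separate, relaxed molecules of the two sides. With B3LYP-D3(BJ)/def2-SVP as the reference, B3LYP-D3(BJ)/def2-TZVP//B3LYP-D3(BJ)/def2-SVP gives a barrier, counted from the separated molecules, that is 2.6 kcal/mol higher, in electronic energy in the gas phase.

Next I return to the basis set of the geometries and change the functional. Here I find a barrier of 8.4 kcal/mol at PBE0-D3(BJ)/def2-SVP//B3LYP-D3(BJ)/def2-SVP in the gas phase, in electronic energy, above the separated molecules. The two ends of the step are separated by a reaction energy of -98.4 kcal/mol at PBE0-D3(BJ)/def2-SVP//B3LYP-D3(BJ)/def2-SVP in the gas phase, in electronic energy, between the separate, relaxed molecules of the two sides. With B3LYP-D3(BJ)/def2-SVP as the reference, PBE0-D3(BJ)/def2-SVP//B3LYP-D3(BJ)/def2-SVP moves the barrier, counted from the separated molecules, by no more than 0.6 kcal/mol, in electronic energy in the gas phase: the two values count as about the same.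

One level remains, with functional and basis set both changed. The saddle point now stands at a barrier of 13.4 kcal/mol at M06-2X/6-311+G(d,p)//B3LYP-D3(BJ)/def2-SVP in the gas phase, in electronic energy, above the separated molecules. I write down a reaction energy of -90.9 kcal/mol at M06-2X/6-311+G(d,p)//B3LYP-D3(BJ)/def2-SVP in the gas phase, in electronic energy, between the separate, relaxed molecules of the two sides. With B3LYP-D3(BJ)/def2-SVP as the reference, M06-2X/6-311+G(d,p)//B3LYP-D3(BJ)/def2-SVP gives a barrier, counted from the separated molecules, that is 5.6 kcal/mol higher, in electronic energy in the gas phase.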